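Next to the reacting atoms in `CO[C:7](=[O:6])[CH-:9][N+:3]#[C:1]c1cc(F)cc(F)c1>>CO[c:7]1[o:6][c:1](-c2cc(F)cc(F)c2)[n:3][cH:9]1`, C1 carries a phenyl ring with a fluorine at each meta position, C7 carries a methoxy group, and C9 carries one hydrogen and stands between N3 and C7. The step drawn here, read from left to right, is a ring closure of a C-acyl nitrile ylide to an oxazole. The reactant `CO[C:7](=[O:6])[CH-:9][N+:3]#[C:1]c1cc(F)cc(F)c1` is an open chain with five reacting atoms in a row: C1, N3, C9, C7, O6. C1 is triple-bonded to N3, and N3 bears a formal positive charge. C9 bears a formal negative charge and is single-bonded to both N3 and C7. C7 is the carbonyl carbon of a methyl ester, double-bonded to O6. One molecule goes in and one comes out, with the same atoms. The two ends of the chain, C1 and O6, are the atoms that meet, and C1-O6 forms as the one new bond. C7-O6 drops to a single bond. C9-C7 rises to a double bond. C1-N3 drops from a triple to a double bond. The product `CO[c:7]1[cH:9][n:3][c:1](-c2cc(F)cc(F)c2)[o:6]1` holds a new five-membered ring, an oxazole, with both formal charges gone. In it C1 bears the difluorophenyl ring and is bonded to both O6 and N3, and C7 bears the methoxy group and is bonded to both O6 and C9. Both barriers are electronic energies in the gas phase, counted from the reactant at its lowest located minimum, on geometries from B3LYP-D3(BJ)/def2-SVP. Between M06-2X/def2-TZVP and ωB97M-V/def2-TZVP this step's barrier moves by -1.6 kcal/mol: from 7.4 kcal/mol to 5.8 kcal/mol. The median move among 53 steps of its class computed alike is -1.9 kcal/mol; between -3.2 kcal/mol and -1.3 kcal/mol fall eight of ten moves: this step lies inside that span. For a next step computed alike expect the barrier at ωB97M-V/def2-TZVP within 1.3 kcal/mol of its barrier at M06-2X/def2-TZVP plus the class's median: in the class itself that held for eight of ten or more of the steps. Taken as it is, this step's barrier at M06-2X/def2-TZVP misses the one at ωB97M-V/def2-TZVP by 1.6 kcal/mol; after the median is added the sum, 5.5 kcal/mol, stands 0.3 kcal/mol away, within the allowance. This step belongs to the 53 steps counted.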